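Here is the step as drawn, and I read it the way I read any scheme on a colleague's board, starting from what hangs on the reacting atoms: `COc1ccc([C:7]#[N+:4][CH2-:3])cc1.CS[C:2]#[CH:1]>>COc1ccc([C:7]2=[N:4][CH2:3][CH:1]=[C:2]2SC)cc1`. On the left stands the nitrile ylide `[CH2-:3][N+:4]#[C:7]c1ccc(OC)cc1`. Its carbon C7 carries a benzene ring, and that ring has a methoxy group at the opposite position. C7 is joined by a triple bond to N4, which bears a formal plus charge. N4 is joined by a single bond to C3, a methylene end with two hydrogens and a formal minus charge. So the reacting chain of the ylide runs C7, N4, C3, with the aryl group at one end and hydrogens at the other. The second partner is the terminal alkyne `[CH:1]#[C:2]SC`. Its carbon C2 carries a methylthio group, bound through sulfur, and its carbon C1 carries a hydrogen.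

As drawn, from left to right, this step is a 1,3-dipolar cycloaddition of a nitrile ylide to an alkyne.

Now the right-hand side, the product `COc1ccc([C:7]2=[N:4][CH2:3][CH:1]=[C:2]2SC)cc1`. It holds every atom of both partners, and it carries no formal charge. It contains a five-membered ring with one nitrogen in it. Walking round that ring gives N4, C3, C1, C2, C7 and back to N4. Two bonds form in this step, and both join carbon to carbon. The new bond C7-C2 links the aryl-bearing carbon of the ylide to the sulfur-bearing carbon of the alkyne. The new bond C3-C1 links the methylene end of the ylide to the alkyne carbon with the hydrogen. C2-C1, a triple bond in the alkyne, is a double bond in the product. The carbon-nitrogen triple bond of the ylide likewise appears as a carbon-nitrogen double bond on the right. As for the groups in the product, C7 still bears the aryl group and C2 still bears the methylthio group, so these two groups stand on neighbouring ring atoms. C1 keeps its hydrogen, and C3 keeps its two hydrogens. The methoxy group stays at its position on the benzene ring, outside the new ring.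

How far a bond has come means the share that it has made of its change in Wiberg bond order between the path's two ends; energies are electronic, at B3LYP-D3(BJ)/def2-SVP, in the gas phase, counted from the complex of the two partners. The barrier comes to 5.9 kcal/mol, the reaction energy to -88.8 kcal/mol. The saddle point has C7-C2 at 2.56 Å (bond order 0.17) and C3-C1 at 2.40 Å (bond order 0.23). The 69 steps of its class, computed alike, have a median of 17% for how far the two forming bonds have come at the saddle point, and eight of ten lie between 15% and 20%; here it is 18% on the mean: this step lies inside that span. These steps split at their median reaction energy, -89.7 kcal/mol: the more downhill half has its saddle points at a median of 16%, the other half at 19%: in this class the bonds have come less far at the saddle points of the more downhill steps; this step is of the less downhill half. From class to class: of the 154 classes computed alike, the third whose median reaction energies are the most downhill (-108.0 kcal/mol to -35.0 kcal/mol) has its classes' saddle points at a median of 26%, the middle third 39%, the third at the uphill end (-10.0 kcal/mol to +38.3 kcal/mol) 51%; this step's class, at -89.7 kcal/mol, is of the first third; for related steps textbooks know this direction, the more downhill the earlier the saddle point, as the Hammond postulate. Within 3 points of the median of this step's class: there lie eight of ten or more of its steps, and so much a next step of the class has to allow for; less far the more downhill that next step is.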